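Which groups sit on or next to the reacting atoms can be read off the reaction as drawn: `C/[CH:6]=[C:2](/C)[C:7](C)(C)[CH:3]=O>>C[C@H:6]([CH:3]=O)[C:2](C)=[C:7](C)C`.

What is called its class here: steps of two public data sets, computed anew, whose bonds form, break and change in order between the same elements and in the same pattern as this one's.

What does each reacting atom carry in the reactant? C7 is a quaternary carbon: it bears two methyl groups, the formyl group with its carbon C3, and C2. C2 bears one methyl group and is joined by a double bond to C6. C6 bears one hydrogen and one methyl group. The methyl groups on C2 and C6 are drawn trans across that double bond. C3 bears one hydrogen and a double bond to oxygen.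

What kind of molecule is this? It is an open-chain aldehyde of eight carbons with one carbon-carbon double bond, and the saturated carbon C7 stands between the formyl carbon and the alkene. The product is an isomer of it, again an open-chain aldehyde with one carbon-carbon double bond.

Which bonds change? C7-C3 breaks and C3-C6 forms. C7-C2 rises to a double bond and C2-C6 drops to a single bond. The carbon-oxygen double bond is drawn on both sides, and each hydrogen stays on its own carbon.

What do the reacting atoms make at the saddle point? There C3, C6, C2 and C7 form a ring of four atoms.

What is new in the product? C6 now bears the formyl group beside its hydrogen, its methyl group and C2. These are four different groups, and C6 is a stereocentre, drawn with one configuration. The new double bond joins C2, with its methyl group, to C7, with its two methyl groups, and the alkene is tetrasubstituted.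

Electronic energies in the gas phase, barriers from the minimum at the reactant end of the path; both levels on geometries from B3LYP-D3(BJ)/def2-SVP.

The barrier of this step: 47.8 kcal/mol at M06-2X/def2-TZVP; 49.6 kcal/mol at ωB97M-V/def2-TZVP; the move, +1.8 kcal/mol.

Its class, 808 steps computed alike, has a median of +0.4 kcal/mol for that change, with eight of ten from -1.1 kcal/mol to +2.2 kcal/mol: this step lies inside that span.

The class's median move, +0.4 kcal/mol, is small: what counts on a next step of this class computed alike is the allowance: the barrier at M06-2X/def2-TZVP with the median added came within 1.8 kcal/mol of the barrier at ωB97M-V/def2-TZVP in eight of ten or more of these steps.

For this step too the sum came within the allowance: 48.2 kcal/mol, 1.4 kcal/mol from its barrier at ωB97M-V/def2-TZVP; with nothing added the two barriers lie 1.8 kcal/mol apart; this step is itself among the 808 steps counted.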